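`CC(=O)[CH:6]=[N+:4]=[N-:5].C/[CH:2]=[N:8]/c1ccc(F)cc1`

I start with the ring of five atoms in which the bonds change: C6, N4, N5, N8 and C2. Here is the step as drawn: `CC(=O)[CH:6]=[N+:4]=[N-:5].C/[CH:2]=[N:8]/c1ccc(F)cc1>>CC(=O)[C@H:6]1[N:4]=[N:5][N:8](c2ccc(F)cc2)[C@H:2]1C`. As drawn, from left to right, this step is a 1,3-dipolar cycloaddition of a diazo compound to an imine.

I walk round that ring atom by atom. In the diazo compound, C6 carries one hydrogen and an acetyl group, and it is double-bonded to N4. N4 is the central nitrogen, with a formal positive charge. N5 is the terminal nitrogen, with a formal negative charge. In the imine, C2 carries a methyl group and one hydrogen, and it is double-bonded to N8. N8 carries a benzene ring with fluorine in the para position.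

Now I read the drawn product. C6 is bonded to C2, and N5 is bonded to N8, so the ring closes. Two bonds form: C6-C2 and N5-N8. C6-N4 drops to a single bond. C2-N8 drops to a single bond. The new ring keeps the acetyl group on C6, the methyl group on C2 and the fluorinated benzene ring on N8. Both C6 and C2 are drawn with a defined configuration.

In the calculation the transition state is s-trans: the oxygen of the carbonyl group on C6 lies on the side of its bond to C6 away from the double bond C6-N4.

I fix my conventions now. Unless the sentence names something else, read every energy as electronic energy at B3LYP-D3(BJ)/def2-SVP in the gas phase and every barrier as measured from the complex of the two partners. The bond orders are of Wiberg's kind, in the IAO basis.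

Where does the transition state lie? The transition state comes at 23% of the stretch of the path in which the bonds change. Judged by how far the bond changes have come at the transition state, 38% on average (under 40% early, over 60% late), the transition state is early; the per cent of the stretch says where it lies on the way, which is another measure. The path runs in one stage.

I look at C6-C2 and N5-N8 at that point. 23% of the way along the stretch of the path in which the bonds change, the electronic energy at B3LYP-D3(BJ)/def2-SVP in the gas phase lies 29.0 kcal/mol above the complex of the two partners; C6-C2 measures 1.99 Å (bond order 0.50), N5-N8 measures 2.25 Å (0.29).

How high is the barrier? The climb comes out as a 29.0 kcal/mol barrier at B3LYP-D3(BJ)/def2-SVP in the gas phase, in electronic energy, above the complex of the two partners. Beside it I set a 29.7 kcal/mol barrier at ωB97M-V/def2-TZVP//B3LYP-D3(BJ)/def2-SVP in the gas phase, in electronic energy, above the complex of the two partners.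

I take C6-C2 and N5-N8 again, at the close of the stretch. 99% of the way along the stretch of the path in which the bonds change, the electronic energy at B3LYP-D3(BJ)/def2-SVP in the gas phase lies 4.3 kcal/mol above the complex of the two partners; C6-C2 measures 1.53 Å (bond order 0.97), N5-N8 measures 1.42 Å (1.05). At 99% of that stretch the path is not yet at its end: the energy there lies 12.3 kcal/mol above the minimum at the product end of the path. For the whole step I write down a -8.0 kcal/mol reaction energy at B3LYP-D3(BJ)/def2-SVP in the gas phase, in electronic energy, between the minima at the two ends of the path.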